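Student: When somebody quotes a barrier for this fragmentation, how far does the number depend on the level that stands behind it?

Tutor: Let us begin with the molecule itself, `C=[C:2](/[CH:1]=[CH:6]\C)[C:3](N)(O)[OH:8]`. C3 carries an amino group and two hydroxyl groups, and one of those hydroxyl groups is O8 with its hydrogen H8. C3 is bonded to C2, which also bears a terminal methylene group through a double bond. C2 is joined to C1, C1 is doubly bonded to C6, and C6 ends in a methyl group. The products are `N[C:3](O)=[O:8]` and `C=[C:2]=[CH:1][CH2:6]C`. Reading one side against the other, C6-H8 forms, while O8-H8 breaks and C3-C2 breaks. C3-O8 rises to a double bond, C2-C1 rises to a double bond, and C1-C6 drops to a single bond. At the saddle point the reacting atoms H8, O8, C3, C2, C1 and C6 form a ring of six atoms.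

The drawing tells us which bonds change. How high is the climb, and what does each level make of it? One convention comes ahead of any energy: barriers are counted from the minimum at the reactant end of the path; unless something else is named they are given in electronic energy, in the gas phase, at B3LYP-D3(BJ)/def2-SVP. The saddle point and the minima on either side of it were optimised at that level, and every other level is a single point on those geometries.

For the geometry's own level the calculation finds a barrier of 44.5 kcal/mol in electronic energy above the minimum at the reactant end of the path at B3LYP-D3(BJ)/def2-SVP in the gas phase, and across the step a reaction energy of -11.6 kcal/mol in electronic energy between the minima at the two ends of the path at B3LYP-D3(BJ)/def2-SVP in the gas phase.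

What comes of leaving out the dispersion term? Then the step has a barrier of 45.1 kcal/mol in electronic energy above the minimum at the reactant end of the path at B3LYP/def2-SVP//B3LYP-D3(BJ)/def2-SVP in the gas phase, with a reaction energy of -14.1 kcal/mol in electronic energy between the minima at the two ends of the path at B3LYP/def2-SVP//B3LYP-D3(BJ)/def2-SVP in the gas phase. As for the size of that term, at B3LYP-D3(BJ)/def2-SVP, in electronic energy, the D3(BJ) dispersion term moves the barrier, counted from the minimum at the reactant end of the path, by 0.7 kcal/mol, which counts as about the same.

Now the remaining level, on the same structures. Here the result is a barrier of 51.9 kcal/mol in electronic energy above the minimum at the reactant end of the path at M06-2X/def2-TZVP//B3LYP-D3(BJ)/def2-SVP in the gas phase, beside a reaction energy of -7.5 kcal/mol in electronic energy between the minima at the two ends of the path at M06-2X/def2-TZVP//B3LYP-D3(BJ)/def2-SVP in the gas phase. For the barrier, set against B3LYP-D3(BJ)/def2-SVP, M06-2X/def2-TZVP//B3LYP-D3(BJ)/def2-SVP raises the barrier, counted from the minimum at the reactant end of the path, by 7.4 kcal/mol, both in electronic energy in the gas phase.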